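`C[NH:4][NH:8][NH:1][CH:6]=[CH2:9]>>C[NH:4][CH2:9]/[CH:6]=[NH+:1]/[NH-:8]` As drawn, a chain of three nitrogen atoms carries a methyl group at one end and a vinyl group at the other; in the product the methylamino group sits on the former terminal vinyl carbon. One bond forms, N4-C9, and one breaks, N8-N4. Of the new bond between the methylamino nitrogen and the terminal vinyl carbon and the nitrogen-nitrogen bond that is given up, which has come furthest at the transition state?

Bond by bond, the Wiberg order (IAO basis, at B3LYP-D3(BJ)/def2-SVP) at the reactant end of the path, then at the transition state, then at the product end: N4-C9 0.01, 0.81, 1.02; N8-N4 1.01, 0.65, 0.01; N8-N1 1.02, 1.26, 1.40; C6-C9 1.85, 1.15, 1.03; N1-C6 1.14, 1.01, 1.46. With the reacting atoms in a ring of five atoms, among the bonds that form or break the one furthest along at the transition state is N4-C9, which forms, at 80% of its change in bond order; the one least far along is N8-N4, which breaks, at 36%. The transition state has a single imaginary frequency of 438i cm-1; of the stretching of the two forming and breaking bonds in that mode N8-N4 makes up the largest share, 76%.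

Again reactant end, transition state, product end of the path: the labelled atoms' IAO charges, at B3LYP-D3(BJ)/def2-SVP, in e: N8 -0.22, -0.25, -0.50; N4 -0.31, -0.16, -0.39; C9 -0.39, -0.16, -0.13; C6 -0.03, -0.47, -0.20; N1 -0.24, -0.19, 0.04. C6 is the inner carbon of the vinyl group, bonded to N1; N4 is the nitrogen that bears the methyl group. In the calculation, of the three places it is at the transition state that C6 is most negative: by 0.44 e against the reactant end of the path, by 0.27 e against the product end; of the three places it is at the transition state that N4 is most positive: by 0.15 e against the reactant end of the path, by 0.23 e against the product end. C9 is the terminal methylene carbon of the vinyl group, the atom to which the methylamino nitrogen becomes attached, and the largest shift toward positive charge among the labelled atoms on the way to the transition state is C9's: 0.23 e. The Wiberg orders of an atom's own changing bonds, summed at the reactant end of the path, then at the transition state, then at the product end: C6 (C6-C9 and N1-C6): 2.99, 2.16, 2.49, with its lowest value at the transition state; N4 (N4-C9 and N8-N4): 1.02, 1.46, 1.03, with its highest value at the transition state; C9 (N4-C9 and C6-C9): 1.86, 1.96, 2.05, with a value at the transition state that is neither its lowest nor its highest by as much as 0.10. Lowest at the transition state, by 0.10 or more against both ends, in 95, neither lowest nor highest by that much in 5, highest in 0: that is how the sum of the orders of an atom's changing bonds stands in every 100 labelled atoms, in the steps computed for this set as this one was, that have two or more such bonds and are more negative at the transition state than at either end of the path; C6 is among the 95 with the lowest sum at the transition state. For the passage of the methylamino group from N8 to C9 the calculation gives a 55.0 kcal/mol barrier in electronic energy above the minimum at the reactant end of the path at ωB97M-V/def2-TZVP//B3LYP-D3(BJ)/def2-SVP in the gas phase.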